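Which bonds have to be made and broken between the named atoms of `C[S@@:9](=O)CC#N.C[C:1](=[O:8])[O:4][OH:6]>>C[S@@:9](=O)(CC#N)=[O:6].C[C:1]([OH:8])=[O:4]`? The step drawn here, read from left to right, is an oxidation of a sulfoxide to a sulfone by a peracid. The barrier is computed for the neutral sulfoxide and the neutral peracid in the gas phase, so it gives no rate, and this step alone does not show how a sulfoxide compares with its sulfide. S9-O6 has to form and O6-O4 has to break; O6-H6 breaks as well, and H6-O8 forms. The sulfoxide brings the sulfur atom: S9 bears a methyl group, a doubly bonded oxygen, and a methylene group that carries the cyano group. The peracid is peracetic acid: C1 bears a methyl group, O8 by a double bond and O4 by a single bond, and O4 is joined by a single bond to O6, which bears H6. The atom that passes to sulfur is O6, the end of the oxygen-oxygen chain. H6 passes from O6 to O8 within the peracid, and the atoms between these two are O4 and C1. C1-O8 drops to a single bond and O4-C1 rises to a double bond. New in the products are these: S9 now bears two doubly bonded oxygens, O6 and the one it already carried, and C1 now bears a hydroxyl group at O8 beside its doubly bonded O4. In this class two molecules meet at the saddle point; level, geometries and harmonic frequencies: B3LYP-D3(BJ)/def2-SVP; ideal gases, 298.15 K, 1 atm each; barriers count from the separated molecules. Three terms lead from the electronic barrier to the free energy of activation: zero-point energy, thermal enthalpy, and minus the temperature times the entropy, each as a change. A correction of +10.5 kcal/mol leads from this step's barrier of 9.4 kcal/mol in electronic energy to 19.9 kcal/mol in free energy. Two molecules become one unit at the saddle point, so free motion turns into vibration: the entropy term alone comes to +10.8 kcal/mol. In the 53 steps counted for this class the median correction is +11.0 kcal/mol, four in five from +10.4 kcal/mol to +11.7 kcal/mol; this step's correction lies inside that range. The rule to carry over: electronic barrier plus 11.0 kcal/mol gives the barrier in free energy, within 0.7 kcal/mol for at least four in five counted steps. 9.4 kcal/mol plus 11.0 kcal/mol makes 20.4 kcal/mol; computed: 19.9 kcal/mol; the gap, 0.5 kcal/mol, lies inside the margin.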